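What could the forecaster see, and what was kept from it? It saw two drawn molecules, the product, the list of bonds that change, and the method to be used. It saw no energy, no length and no bond order from the calculation. What is on the page, then? Partner A is `[CH2:1]=[CH:6][C:9](=[CH2:2])C#N`, which bears C1, C2, C6 and C9, and partner B is `[CH2:3]=[CH:7]C(=O)C(F)(F)F`, which bears C3 and C7. The whole step is `N#C[C:9]([CH:6]=[CH2:1])=[CH2:2].O=C(C(F)(F)F)[CH:7]=[CH2:3]>>N#C[C:9]1=[CH:6][CH2:1][CH2:3][C@H:7](C(=O)C(F)(F)F)[CH2:2]1`. In partner A the cyano group sits on C9, an inner carbon of the four-carbon chain that runs from C1 through C6 and C9 to C2. In partner B the trifluoroacetyl group sits on C7, and C3 is a bare methylene end. Two bonds form, C1-C3 and C2-C7, and the product is a six-membered carbocycle. The approach is fixed as well: the reacting atoms form a ring of six atoms at the saddle point, in the exo arrangement with the trifluoroacetyl carbonyl group s-cis to the reacting double bond beside it.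

How did the reasoning go from there? The forecaster reasoned that the trifluoroacetyl group pulls density out of the double bond and leaves C3 as the electrophilic end. It reasoned that the cyano group leaves C1 as the softer and more exposed terminus, and that C2 would be the poorer partner. C1-C3 was therefore expected to be the shorter contact at the saddle point, and C2-C7 was expected to be still long. On the barrier, the forecaster argued that both molecules lack electron density, so that the orbital match should be weak and the climb should exceed that of a diene with donor groups. It thought that the pull of the trifluoroacetyl group and the polarization would nonetheless keep the value moderate. The forecaster judged that the exo approach would cost something extra. The forecaster concluded that the saddle point would lie early, since it pictured the shorter contact beyond a full bond and the longer one still open.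

What has to be known first to test any of this? The geometry of the saddle point. The optimised structure has C1-C3 measuring 2.10 Å at the transition state. The forecast of 2.15 Å for C1-C3 is 0.05 Å longer than the calculated value and counts as a hit. What of the other contact? In the same structure one finds C2-C7 measuring 2.52 Å. On that distance, the forecast of 2.55 Å for C2-C7 is 0.03 Å longer than the calculated value and counts as a hit.

A length alone does not tell how much of a bond exists, and that needs a definition: bond orders are Wiberg bond orders in the IAO basis and charges are IAO charges, at B3LYP-D3(BJ)/def2-SVP. With it in hand, C1-C3 stands at 43% of its change in bond order at the transition state, and C2-C7 stands at 24% of its change in bond order. Averaged over the pair, the two forming bonds have made 33% of their change in bond order on average. Where on the path does that place the saddle point? The blind forecast that the transition state would be early holds: this is an early transition state.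

Does any charge pass between the molecules on the way? In the calculation partner A has given up 0.10 e of charge at the transition state, and partner B has taken up 0.10 e of charge at the transition state. Which pair of frontier orbitals lies closer? Here the gap from the HOMO of partner A to the LUMO of partner B at B3LYP-D3(BJ)/def2-SVP, 4.6 eV, is smaller than the gap from the HOMO of partner B to the LUMO of partner A at B3LYP-D3(BJ)/def2-SVP, 5.8 eV.

The remaining question is how high the climb is, and an energy needs its convention stated: the level is ωB97M-V/def2-TZVP//B3LYP-D3(BJ)/def2-SVP in the gas phase and the energies are given in enthalpy, unless something else is named; a barrier is counted from the separated molecules. What does the climb consist of at the geometry level? There the 16.2 kcal/mol of electronic energy to distort partner A, the 9.1 kcal/mol of electronic energy to distort partner B and the electronic interaction energy of -17.9 kcal/mol between them add up to the barrier of 7.4 kcal/mol in electronic energy above the separated molecules at B3LYP-D3(BJ)/def2-SVP in the gas phase. And where does the reaction end? The product side comes with a -43.8 kcal/mol reaction energy in enthalpy between the separate, relaxed molecules of the two sides at ωB97M-V/def2-TZVP//B3LYP-D3(BJ)/def2-SVP in the gas phase. The quantity that was asked for is the enthalpy of activation, and the computation yields a barrier of 16.2 kcal/mol in enthalpy above the separated molecules at ωB97M-V/def2-TZVP//B3LYP-D3(BJ)/def2-SVP in the gas phase. As for that figure, the blind forecast of 19.5 kcal/mol for the barrier in enthalpy above the separated molecules at ωB97M-V/def2-TZVP//B3LYP-D3(BJ)/def2-SVP in the gas phase lies 3.3 kcal/mol over the calculated value.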